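The forecaster could see the structures, the bonds that change, the level and the medium; it could see no number of the calculation. The reaction it looked at is `C[N+:1](=[CH2:8])[N-:7]C(=O)C(F)(F)F.Clc1ccc([C:2]#[CH:5])cc1>>C[N:1]1[CH2:8][CH:5]=[C:2](c2ccc(Cl)cc2)[N:7]1C(=O)C(F)(F)F`.

The step drawn here, read from left to right, is a 1,3-dipolar cycloaddition of an azomethine imine to an alkyne.

Partner A is `[CH2:8]=[N+:1](C)[N-:7]C(=O)C(F)(F)F`, which bears N1, N7 and C8, and partner B is `[CH:5]#[C:2]c1ccc(Cl)cc1`, which bears C2 and C5. N1 carries a methyl group and a positive formal charge, and it is doubly bonded to C8. N7 carries a negative formal charge and the trifluoroacetyl group. C2 bears the para-chlorophenyl ring, and C5 is the terminal alkyne carbon with its hydrogen. Two bonds form, C8-C5 and N7-C2. C8-N1 drops to a single bond, and C5-C2 goes from triple to double as drawn. The product holds a five-membered ring.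

What should the saddle point look like to someone who has only these drawings? The forecaster reasoned that the trifluoroacetyl group would pull electron density out of N7. It concluded that N7 would be a poor nucleophile and that the reactivity of the dipole would gather at C8. It expected N7-C2 to stay longer than C8-C5 at the transition state. It pictured a central transition state with both new bonds partly formed.

And the height of the climb? The forecaster argued that conjugation with the trifluoroacetyl group would stabilise the dipole and raise its intrinsic barrier. It expected the joining of two molecules to add an entropy penalty on top of the electronic barrier.

Now the calculation, and the geometry comes before the energies. The saddle point is a true one, with a single imaginary frequency of 436i cm-1. How long are the two forming bonds there? The optimised structure has a C8-C5 distance of 2.00 Å at the transition state. The forecast of 2.20 Å for C8-C5 was 0.20 Å too long.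

On the nitrogen side the calculation finds an N7-C2 distance of 2.93 Å. The forecast of 2.50 Å for N7-C2 was 0.43 Å too short. For comparison, the finished ring has a C8-C5 distance of 1.51 Å at the product end of the path and an N7-C2 distance of 1.43 Å.

What does it cost to reach this structure? Energies are given in free energy (harmonic, 1 M) at ωB97M-V/def2-TZVP//B3LYP-D3(BJ)/def2-SVP in the gas phase and a barrier is counted from the separated molecules, unless something else is named. Bending the two molecules comes first in the accounting: the electronic distortion energy of partner A at B3LYP-D3(BJ)/def2-SVP in the gas phase, 10.6 kcal/mol, is larger than that of partner B, 8.3 kcal/mol. Against that stands an electronic interaction energy of -17.0 kcal/mol between the two distorted partners at the transition state at B3LYP-D3(BJ)/def2-SVP in the gas phase. The calculation arrives at a barrier of 2.0 kcal/mol in electronic energy above the separated molecules at B3LYP-D3(BJ)/def2-SVP in the gas phase. Several levels can then be set side by side: the barrier in free energy (harmonic, 1 M) above the separated molecules in the gas phase, always with the saddle point and the minima on both sides as optimised at B3LYP-D3(BJ)/def2-SVP, comes to 13.9 kcal/mol at B3LYP-D3(BJ)/def2-SVP, 22.8 kcal/mol at B3LYP/6-31G(d), 12.7 kcal/mol at B3LYP-D3(BJ)/6-31G(d), 22.6 kcal/mol at ωB97X-D/def2-TZVP and 22.4 kcal/mol at ωB97M-V/def2-TZVP. The blind forecast of 25.0 kcal/mol for the barrier in free energy (harmonic, 1 M) above the separated molecules at ωB97M-V/def2-TZVP//B3LYP-D3(BJ)/def2-SVP in the gas phase was 2.6 kcal/mol too high.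

What lies at the far end of the path? The step as a whole has a reaction energy that comes to -41.7 kcal/mol in free energy (harmonic, 1 M) between the separate, relaxed molecules of the two sides at ωB97M-V/def2-TZVP//B3LYP-D3(BJ)/def2-SVP in the gas phase.

Which pair of frontier orbitals stands closer? Partner A has the HOMO of partner A at -7.0 eV at B3LYP-D3(BJ)/def2-SVP and the LUMO of partner A at -2.2 eV at B3LYP-D3(BJ)/def2-SVP. Partner B has the HOMO of partner B at -6.5 eV at B3LYP-D3(BJ)/def2-SVP and the LUMO of partner B at -1.3 eV at B3LYP-D3(BJ)/def2-SVP. Between the two partners, the gap from the HOMO of partner B to the LUMO of partner A at B3LYP-D3(BJ)/def2-SVP, 4.3 eV, is smaller than the gap from the HOMO of partner A to the LUMO of partner B at B3LYP-D3(BJ)/def2-SVP, 5.6 eV.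

What are the bonds doing at the saddle point? By bond order is meant the Wiberg bond order in the IAO basis, at B3LYP-D3(BJ)/def2-SVP. For the new bonds the calculation has C8-C5 with a bond order of 0.43 at the transition state and N7-C2 with a bond order of 0.09. Among the old bonds it has C8-N1 with a bond order of 1.35 and C5-C2 with a bond order of 2.44. The path runs in two stages through a single transition state, with no minimum between them. Along the path C8-C5 changes before N7-C2. Of the stretching of the two forming bonds in the imaginary mode, C8-C5 makes up 96%.

How far along the path does the saddle point stand? C8-C5 has covered 42% of the way to its product bond order at the transition state, and N7-C2 has covered 8% of the way to its product bond order. On average the two forming bonds stand at 25% of their change in bond order. The two forming bonds have a synchronicity of 0.33 at the transition state. The blind forecast that the transition state would be central does not hold: this is an early transition state.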